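The question is how high the barrier of the step below comes out at each of six levels of theory, and how far it differs from one level to the next.

In the ring of `O=c1o[cH:6][cH:2][cH:1][cH:3]1`, C6 is bonded to the ring oxygen, C3 is bonded to the carbonyl carbon, and C1 and C2 lie between them. In `N#CC[CH:8]=[CH2:5]`, C8 bears the cyanomethyl group and C5 is a methylene end. The two atoms C5 and C8 are the ends of the carbon-carbon double bond. The step as drawn is `O=c1o[cH:6][cH:2][cH:1][cH:3]1.N#CC[CH:8]=[CH2:5]>>N#CC[C@@H:8]1[C@@H:6]2OC(=O)[C@@H:3]([CH:1]=[CH:2]2)[CH2:5]1`. The step drawn here, read from left to right, is a Diels-Alder reaction of a 2-pyrone with an alkene. Two bonds form: C3 takes the methylene end C5 in a new bond, and C6, the ring carbon next to the ring oxygen, takes C8 in a new bond. C5-C8 drops to a single bond, and so do C3-C1 and C2-C6, while C1-C2 rises to a double bond. The carbonyl group and the cyano group stand unchanged in the product.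

The saddle point and the minima on both sides were optimised at B3LYP-D3(BJ)/def2-SVP, and each other level is a single point on those structures. That leaves several questions open. How high is the barrier at the level of the structures? Which way does each of the other levels shift it, and by how much? What do the reaction energies come to at the same six levels?

Unless the sentence names something else, read every energy as electronic energy at B3LYP-D3(BJ)/def2-SVP in the gas phase and every barrier as measured from the separated molecules.

The shifts come level by level. To begin, from B3LYP-D3(BJ)/def2-SVP to M06-2X/6-311+G(d,p)//B3LYP-D3(BJ)/def2-SVP the barrier, counted from the separated molecules, rises by 1.7 kcal/mol; both barriers are in electronic energy in the gas phase. Next in line, from B3LYP-D3(BJ)/def2-SVP to PBE0-D3(BJ)/def2-TZVP//B3LYP-D3(BJ)/def2-SVP the barrier, counted from the separated molecules, moves by 0.1 kcal/mol: the two values count as about the same; both barriers are in electronic energy in the gas phase. The remaining three levels share one functional and differ in basis set. With the first of these basis sets, from B3LYP-D3(BJ)/def2-SVP to ωB97X-D/6-311+G(d,p)//B3LYP-D3(BJ)/def2-SVP the barrier, counted from the separated molecules, rises by 4.9 kcal/mol; both barriers are in electronic energy in the gas phase. With the second, from B3LYP-D3(BJ)/def2-SVP to ωB97X-D/def2-SVP//B3LYP-D3(BJ)/def2-SVP the barrier, counted from the separated molecules, rises by 3.2 kcal/mol; both barriers are in electronic energy in the gas phase. With the third, from B3LYP-D3(BJ)/def2-SVP to ωB97X-D/def2-TZVP//B3LYP-D3(BJ)/def2-SVP the barrier, counted from the separated molecules, rises by 6.8 kcal/mol; both barriers are in electronic energy in the gas phase.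

What, then, are the barriers themselves? Keeping the structures of the saddle point and of the minima on both sides as B3LYP-D3(BJ)/def2-SVP gave them, the barrier in electronic energy above the separated molecules in the gas phase is 16.4 kcal/mol at B3LYP-D3(BJ)/def2-SVP, 18.1 kcal/mol at M06-2X/6-311+G(d,p), 16.5 kcal/mol at PBE0-D3(BJ)/def2-TZVP, 21.3 kcal/mol at ωB97X-D/6-311+G(d,p), 19.6 kcal/mol at ωB97X-D/def2-SVP and 23.2 kcal/mol at ωB97X-D/def2-TZVP.

Now the reaction energies, in the same order of levels. The series opens with a -27.1 kcal/mol reaction energy in electronic energy between the separate, relaxed molecules of the two sides at B3LYP-D3(BJ)/def2-SVP in the gas phase. Beside it the calculation places a -31.1 kcal/mol reaction energy in electronic energy between the separate, relaxed molecules of the two sides at M06-2X/6-311+G(d,p)//B3LYP-D3(BJ)/def2-SVP in the gas phase. Next comes a -32.4 kcal/mol reaction energy in electronic energy between the separate, relaxed molecules of the two sides at PBE0-D3(BJ)/def2-TZVP//B3LYP-D3(BJ)/def2-SVP in the gas phase. The three levels with the shared functional begin with a -31.3 kcal/mol reaction energy in electronic energy between the separate, relaxed molecules of the two sides at ωB97X-D/6-311+G(d,p)//B3LYP-D3(BJ)/def2-SVP in the gas phase. Then comes a -34.7 kcal/mol reaction energy in electronic energy between the separate, relaxed molecules of the two sides at ωB97X-D/def2-SVP//B3LYP-D3(BJ)/def2-SVP in the gas phase. The series closes with a -28.8 kcal/mol reaction energy in electronic energy between the separate, relaxed molecules of the two sides at ωB97X-D/def2-TZVP//B3LYP-D3(BJ)/def2-SVP in the gas phase.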